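Which number do I quote as "the barrier" of this step, when one saddle point can carry several?

Let us start from what is drawn: `Br[C:9]#[CH:8].C1CO[BH:2]O1>>Br/[CH:9]=[CH:8]/[B:2]1OCCO1`. On the left, C9 carries the bromine, C8 carries its own hydrogen, and the two carbons share a triple bond. The other partner is a five-membered ring of two carbons, two oxygens and one boron. Inside that ring B2 has an oxygen on each side, and it also bears H2. On the right, C8 holds B2, C9 holds the bromine and the former H2, and the two carbons are drawn with a double bond. C8-B2 forms, C9-H2 forms and B2-H2 breaks.

The step drawn here, read from left to right, is a hydroboration of an alkyne by a free monomeric borane, boron and hydrogen adding to one side over four centres.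

A saddle point stands between these two ends. How high does it stand, and above what? Does the answer move with the starting point, with the method, with the surroundings?

To fix one convention for what comes: unless the sentence names something else, read every energy as electronic energy at ωB97M-V/def2-TZVP on geometries from B3LYP-D3(BJ)/def2-SVP in the gas phase and every barrier as measured from the separated molecules. The step carries a barrier of 35.8 kcal/mol in electronic energy above the separated molecules at ωB97M-V/def2-TZVP//B3LYP-D3(BJ)/def2-SVP in the gas phase.

Two partners offer a second zero: the complex they form, a minimum of its own at the reactant end of the path. Start from that minimum and the step carries a barrier of 39.5 kcal/mol in electronic energy above the complex of the two partners at ωB97M-V/def2-TZVP//B3LYP-D3(BJ)/def2-SVP in the gas phase.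

How far apart do the two zeros lie? Counted from the complex of the two partners the barrier in electronic energy at B3LYP-D3(BJ)/def2-SVP in the gas phase is 5.1 kcal/mol higher than counted from the separated molecules. Keep basis-set superposition in mind: with a double-zeta basis, partners that sit close use each other's basis functions, so the complex and the saddle point both come out a few kcal/mol too low relative to the separated molecules.

Now keep every structure and change only the method that supplies the energy. Keeping the structures of the saddle point and of the minima on both sides as B3LYP-D3(BJ)/def2-SVP gave them, the barrier in electronic energy above the separated molecules in the gas phase is 33.2 kcal/mol at B3LYP-D3(BJ)/def2-SVP, 39.8 kcal/mol at B3LYP/6-31G(d), 37.7 kcal/mol at B3LYP-D3(BJ)/def2-TZVP, 36.9 kcal/mol at ωB97X-D/def2-TZVP and 35.8 kcal/mol at ωB97M-V/def2-TZVP.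

Each of these can be held against the level that produced the geometries. Set against B3LYP-D3(BJ)/def2-SVP, B3LYP/6-31G(d)//B3LYP-D3(BJ)/def2-SVP raises the barrier, counted from the separated molecules, by 6.6 kcal/mol; both barriers are in electronic energy in the gas phase. Next, set against B3LYP-D3(BJ)/def2-SVP, B3LYP-D3(BJ)/def2-TZVP//B3LYP-D3(BJ)/def2-SVP raises the barrier, counted from the separated molecules, by 4.5 kcal/mol; both barriers are in electronic energy in the gas phase. Then, set against B3LYP-D3(BJ)/def2-SVP, ωB97X-D/def2-TZVP//B3LYP-D3(BJ)/def2-SVP raises the barrier, counted from the separated molecules, by 3.7 kcal/mol; both barriers are in electronic energy in the gas phase.

Does a surrounding continuum move the height of the saddle point? Going from the gas phase to a conductor-like polarizable continuum model of acetonitrile at B3LYP-D3(BJ)/def2-SVP, in electronic energy, moves the barrier, counted from the separated molecules, by 0.3 kcal/mol: the two values count as about the same, and going from the gas phase to the SMD (solvation model based on density) continuum model of acetonitrile at B3LYP-D3(BJ)/def2-SVP, in electronic energy, moves the barrier, counted from the separated molecules, by 0.6 kcal/mol: the two values count as about the same. The second solvent comes next: going from the gas phase to a conductor-like polarizable continuum model of toluene at B3LYP-D3(BJ)/def2-SVP, in electronic energy, moves the barrier, counted from the separated molecules, by 0.2 kcal/mol: the two values count as about the same, and going from the gas phase to the SMD (solvation model based on density) continuum model of toluene at B3LYP-D3(BJ)/def2-SVP, in electronic energy, moves the barrier, counted from the separated molecules, by 0.6 kcal/mol: the two values count as about the same.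

Where does the step lead once the saddle point is passed? The step has a reaction energy of -54.5 kcal/mol in electronic energy between the minima at the two ends of the path at ωB97M-V/def2-TZVP//B3LYP-D3(BJ)/def2-SVP in the gas phase. The step shows a reaction energy of -56.7 kcal/mol in electronic energy between the minima at the two ends of the path at B3LYP-D3(BJ)/def2-SVP in the gas phase.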